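Which bonds change when these two ketenes combine, and how high is the barrier?

Start with what the drawing shows, group by group. The reaction is `FC=[C:5]=[O:9].CO[CH:8]=[C:1]=O>>CO[C@@H:8]1/[C:5](=C\F)[O:9][C:1]1=O`. Both molecules on the left are ketenes, each with two adjacent double bonds running from a terminal carbon through a central carbon to an oxygen. In the fluorine-bearing ketene, the central carbon is C5 and its oxygen is O9. The terminal carbon next to C5 carries a fluorine and a hydrogen, and that carbon takes part in no bond change. In the methoxy-bearing ketene, the central carbon is C1, which has its own oxygen, and the terminal carbon is C8. The methoxy group and a hydrogen sit directly on C8. So one substituent stands on a reacting atom, and the other stands one atom away from a reacting atom.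

The step drawn here, read from left to right, is a [2+2] cycloaddition of two ketenes to a 4-alkylidene beta-lactone (the diketene type).

Now trace the labels. C8 of the methoxy-bearing ketene bonds to C5 of the fluorine-bearing ketene, and this C8-C5 bond is new. O9 bonds to C1, and this C1-O9 bond is new as well. That makes two bonds that form, one carbon-carbon and one carbon-oxygen, and nothing breaks. C8-C1 drops to a single bond, and C5-O9 drops to a single bond.

The product has a new four-membered ring of C8, C5, O9 and C1. C8 now bears the methoxy group and its hydrogen and is a stereocentre. C5 carries the double bond to the fluorine-bearing carbon outside the ring, C1 is a carbonyl carbon, and O9 is the ring oxygen between C5 and C1.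

Counted from the separated molecules: electronic energies, gas phase, geometries from B3LYP-D3(BJ)/def2-SVP throughout. This step's barrier is 7.2 kcal/mol at M06-2X/def2-TZVP and 7.0 kcal/mol at ωB97M-V/def2-TZVP: it moves by -0.2 kcal/mol. The 266 steps of its class computed alike show -0.9 kcal/mol in the median for that change, eight of ten between -1.8 kcal/mol and -0.3 kcal/mol: this step lies over the upper end of that span. A next step of this class computed alike: its barrier at M06-2X/def2-TZVP plus the class's median, give or take 0.9 kcal/mol, is what to expect at ωB97M-V/def2-TZVP: it held in eight of ten or more of these steps. Held against this step: the sum, 6.3 kcal/mol, lies 0.7 kcal/mol from the barrier at ωB97M-V/def2-TZVP, 7.0 kcal/mol: inside the allowance.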